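In the reaction `C[C:7](=[CH2:2])[CH-:9][N+:4](C1OCCO1)=[CH2:1]>>C[C:7]1=[CH:9][N:4](C2OCCO2)[CH2:1][CH2:2]1`, C1-C2 forms between the two methylene carbons at the ends of the chain. In the same step N4-C1 drops to a single bond, C7-C2 drops to a single bond, and C9-C7 rises to a double bond. The reactant is an open chain running C1, N4, C9, C7, C2; it is neutral overall, with a formal positive charge on N4 and a formal negative charge on C9. C1 is a methylene end doubly bonded to N4, and C2 is a methylene end doubly bonded to C7. C9 bears one hydrogen and C7 bears a methyl group. N4 bears a dioxolane ring, attached through the ring carbon between the two oxygen atoms, and that carbon bears one hydrogen. The product contains a new five-membered ring with one nitrogen atom. It carries no formal charges, and N4 now has three single bonds, to C1, to C9 and to the dioxolane carbon.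

The numbers of 49 reactions of our own computing, each, as drawn, a 1,5-electrocyclisation of a C-vinyl azomethine ylide, stand together on a card (a summary in numbers, counted over reactions of one class) of this reaction's class; all of them start from an N-methyl azomethine ylide with a CH2 end and a 1-substituted vinyl group on its other carbon, or an azomethine ylide with a CH2 end and a prop-1-en-2-yl group on its other carbon and a carbon group on nitrogen. Measured from the minimum at the reactant end of the path, every barrier here is an electronic energy at ωB97M-V/def2-TZVP//B3LYP-D3(BJ)/def2-SVP in the gas phase. The card's median barrier is 8.8 kcal/mol, and eight of ten of its barriers lie between 7.5 kcal/mol and 10.5 kcal/mol. As an estimate for a member left out, the median of the others has a mean absolute error of 1.0 kcal/mol; for 88% of the members it lies within two kcal/mol. Estimated from the other members alone, this reaction's barrier is 8.8 kcal/mol. For this reaction the calculation gives a barrier of 8.4 kcal/mol. Against the card's middle eight tenths this barrier lies inside the span. The estimate came out 0.4 kcal/mol too high, a miss smaller than the card's mean error of 1.0 kcal/mol. At the saddle point, for C1-C2 the card's middle eight tenths run from 2.43 Å to 2.54 Å, the card's estimate is 2.50 Å, the calculated length 2.51 Å.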